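The question is in which two ways `COC(=O)C=[N+]=[N-]` can add across `C#CC(F)F`, and what barrier each way has.

Read the partners with their labels, `COC(=O)[CH:9]=[N+:2]=[N-:5]` and `FC(F)[C:1]#[CH:4]`. In the diazo ester, C9 bears the ester group and one hydrogen. It is bonded to N2, which is bonded in turn to the terminal N5, and N5 bears no substituent at all. As drawn, N2 carries the positive formal charge and N5 the negative one. In the alkyne, C1 bears the difluoromethyl group and C4 bears one hydrogen, and the two carbons share the triple bond. The reacting atoms are the two ends of the chain, C9 and N5, and the two alkyne carbons.

Each end of the chain must find one alkyne carbon, and there are two ways of pairing them. In both ways two bonds form and a ring of five atoms closes, made of C9, N2, N5, C4 and C1.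

One way is the path called substituted carbon at carbon: `COC(=O)[CH:9]=[N+:2]=[N-:5].FC(F)[C:1]#[CH:4]>>COC(=O)[C@@H:9]1[N:2]=[N:5][CH:4]=[C:1]1C(F)F`. Here C9-C1 forms and N5-C4 forms, and the ring comes out as `COC(=O)[C@@H:9]1[N:2]=[N:5][CH:4]=[C:1]1C(F)F`. The difluoromethyl group now stands on the ring carbon next to C9, the carbon that bears the ester group, and C4 with its hydrogen stands next to N5.

The other way is the path called substituted carbon at nitrogen: `COC(=O)[CH:9]=[N+:2]=[N-:5].FC(F)[C:1]#[CH:4]>>COC(=O)[C@@H:9]1[N:2]=[N:5][C:1](C(F)F)=[CH:4]1`. Here C9-C4 forms and N5-C1 forms, and the ring comes out as `COC(=O)[C@H:9]1[CH:4]=[C:1](C(F)F)[N:5]=[N:2]1`. The difluoromethyl group now stands on the ring carbon next to N5, and C4 with its hydrogen lies between that carbon and C9. On both paths C9-N2 drops to a single bond, and the drawn ring holds a double bond between N2 and N5 and another between C1 and C4.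

The forecaster reasoned that C9 would be the main donor end of the dipole. It reasoned that the two fluorines would pull on the alkyne and that C4 would be the better acceptor end. The forecaster thought that C9 should pair with C4 and that N5 should close onto C1. The forecaster argued that the difluoromethyl group on C1 would come too near the ester group on C9 in the substituted carbon at carbon path. It argued that the same group would meet no substituent beside the nitrogen in the other path. The forecaster expected that the substituted carbon at nitrogen path would have the lower barrier.

The setting, unless another is named: electronic energy, ωB97M-V/def2-TZVP//B3LYP-D3(BJ)/def2-SVP, the gas phase; a barrier is measured from the separated molecules. On the two barriers, the blind forecast that the substituted carbon at nitrogen path would have the lower barrier does not hold: the barrier in electronic energy above the separated molecules at ωB97M-V/def2-TZVP//B3LYP-D3(BJ)/def2-SVP in the gas phase on the substituted carbon at nitrogen path, 16.1 kcal/mol, and that on the substituted carbon at carbon path, 16.0 kcal/mol, are about the same. Set side by side, the barrier in electronic energy above the separated molecules at ωB97M-V/def2-TZVP//B3LYP-D3(BJ)/def2-SVP in the gas phase of the substituted carbon at carbon path and that of the substituted carbon at nitrogen path lie 0.1 kcal/mol apart, which counts as about the same. The substituted carbon at carbon path and the substituted carbon at nitrogen path lie too close to name a winner.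

Where do the two transition states differ? Both are s-trans, with the oxygen of the non-reacting carbonyl group on the side of its bond to C9 away from the double bond C9-N2, and in both the reacting atoms form a ring of five atoms. The bond orders are of Wiberg's kind, in the IAO basis and the charges are IAO charges, at B3LYP-D3(BJ)/def2-SVP. The transition state is early in both paths. On progress at the saddle point, the two paths are about the same in the mean share of their change in bond order that the two forming bonds have made, the charge on C9 and the charge on N5, all at the transition state. The balance between the two new bonds is a separate question, and here the synchronicity at the transition state of the substituted carbon at carbon path, 0.94, is larger than that at the transition state of the substituted carbon at nitrogen path, 0.84.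

The charges on the two alkyne carbons come next. The substituted carbon at carbon path has a charge of -0.09 e on C1 at the transition state of the substituted carbon at carbon path and a charge of -0.20 e on C4. The substituted carbon at nitrogen path has a charge of -0.11 e on C1 at the transition state of the substituted carbon at nitrogen path and a charge of -0.19 e on C4.

Now the two rings themselves: the reaction energy in electronic energy between the separate, relaxed molecules of the two sides at ωB97M-V/def2-TZVP//B3LYP-D3(BJ)/def2-SVP in the gas phase on the substituted carbon at carbon path, -52.2 kcal/mol, is lower than that on the substituted carbon at nitrogen path, -50.8 kcal/mol. For comparison, the barrier in electronic energy above the separated molecules at B3LYP-D3(BJ)/def2-SVP in the gas phase on the substituted carbon at carbon path, 11.6 kcal/mol, is lower than that on the substituted carbon at nitrogen path, 12.7 kcal/mol.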